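Look at what sits on the reacting atoms in `CC(=O)[CH:1]=[N+:6]=[N-:4].COC[C:5]#[C:7]C>>COC[C:5]1=[C:7](C)[N:4]=[N:6][C@@H:1]1C(C)=O`. C1 carries a hydrogen and an acetyl group, and it is bonded to N6, with N4 at the end of the diazo unit. On the other partner, C5 carries a methoxymethyl group and C7 carries a methyl group. As drawn, from left to right, this step is a 1,3-dipolar cycloaddition of a diazo compound to an alkyne. What must change? Two bonds form, C1-C5 and N4-C7, C1-N6 drops to a single bond, and C5-C7 drops from a triple to a double bond. The product is a ring of five atoms. At the transition state the reacting atoms already form a ring of five atoms, and the carbonyl group on C1 is s-trans.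

How high is the climb to that saddle point? And when you say "the barrier", which number do you mean, and counted from where?

Let us fix a convention: energies are given in electronic energy at ωB97M-V/def2-TZVP//B3LYP-D3(BJ)/def2-SVP in the gas phase and a barrier is counted from the separated molecules, unless something else is named. For this saddle point the calculation gives a barrier of 18.8 kcal/mol above the separated molecules, in electronic energy at ωB97M-V/def2-TZVP//B3LYP-D3(BJ)/def2-SVP in the gas phase. Now walk along the kinds of energy. You then meet a barrier of 19.8 kcal/mol above the separated molecules, in electronic energy with zero-point energy at ωB97M-V/def2-TZVP//B3LYP-D3(BJ)/def2-SVP in the gas phase. Enthalpy is the next stop, where you find a barrier of 19.4 kcal/mol above the separated molecules, in enthalpy at ωB97M-V/def2-TZVP//B3LYP-D3(BJ)/def2-SVP in the gas phase. And free energy? The saddle point now shows a barrier of 33.0 kcal/mol above the separated molecules, in free energy (harmonic, 1 atm) at ωB97M-V/def2-TZVP//B3LYP-D3(BJ)/def2-SVP in the gas phase. Treat the low modes the other way and you get a barrier of 33.5 kcal/mol above the separated molecules, in free energy (low modes after Grimme, 1 atm) at ωB97M-V/def2-TZVP//B3LYP-D3(BJ)/def2-SVP in the gas phase.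

What about the standard state? A standard state fixes the concentration of each dissolved species to which its free energy is referred. Take that concentration as the reference and the calculation has a barrier of 31.1 kcal/mol above the separated molecules, in free energy (harmonic, 1 M) at ωB97M-V/def2-TZVP//B3LYP-D3(BJ)/def2-SVP in the gas phase. The low-mode treatment under the same reference brings a barrier of 31.6 kcal/mol above the separated molecules, in free energy (low modes after Grimme, 1 M) at ωB97M-V/def2-TZVP//B3LYP-D3(BJ)/def2-SVP in the gas phase.

So far every count began at the separated molecules. Can you start somewhere else? You can: the two partners form a complex, and that minimum is the reactant end of the path. From that complex the calculation reports a barrier of 24.7 kcal/mol above the complex of the two partners, in electronic energy at ωB97M-V/def2-TZVP//B3LYP-D3(BJ)/def2-SVP in the gas phase. Its counterpart is a barrier of 27.0 kcal/mol above the complex of the two partners, in free energy (harmonic, 1 M) at ωB97M-V/def2-TZVP//B3LYP-D3(BJ)/def2-SVP in the gas phase.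

How far apart do the two zeros lie at the level of the geometries? Counted from the complex of the two partners the barrier in electronic energy at B3LYP-D3(BJ)/def2-SVP in the gas phase is 7.8 kcal/mol higher than counted from the separated molecules. One caution: in a basis of this size each partner borrows the other's basis functions once the two are close, which lowers the complex and the transition state by a few kcal/mol against the separated molecules (basis-set superposition).

Where does the step lead? The step has a reaction energy of -40.5 kcal/mol between the minima at the two ends of the path, in electronic energy at B3LYP-D3(BJ)/def2-SVP in the gas phase. It also has a reaction energy of -44.3 kcal/mol between the minima at the two ends of the path, in electronic energy at ωB97M-V/def2-TZVP//B3LYP-D3(BJ)/def2-SVP in the gas phase.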